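What sits on the atoms that react? You can read it off the reaction as drawn: `C[c:2]1nc[cH:8][n:7][n:9]1.CC(=O)[C:3]#[CH:6]>>CC(=O)[c:3]1[c:2](C)nc[cH:8][cH:6]1.[N:7]#[N:9]`. A methyl group stands on C2, an acetyl group stands on C3, and C8 and C6 each carry one hydrogen. As drawn, from left to right, this step is a Diels-Alder reaction of a triazine or pyridazine with an alkyne in which dinitrogen leaves in the same kinetic step. From the saddle point the path followed at this level leads down to the aromatic ring and dinitrogen and passes the bicyclic adduct's geometry without stopping at a minimum.

Start on the left. What is the ring? It is the methyl triazine `C[c:2]1nc[cH:8][n:7][n:9]1`, a six-membered ring with three nitrogens. N7 and N9 are neighbours in that ring, N9 is bonded to C2 and N7 to C8, and the third nitrogen is bonded to C2 as well. Its partner `[CH:6]#[C:3]C(C)=O` is the alkyne, with C3 and C6 as the two carbons of the triple bond. What do you find on the right? One product is the pyridine `CC(=O)[c:3]1[cH:6][cH:8]cn[c:2]1C`, whose ring holds C2, C3, C6, C8, one nitrogen and one unlabelled carbon. The other is dinitrogen, `[N:7]#[N:9]`, built from N7 and N9. Which bonds are new? C2-C3 and C8-C6 form. Which are gone? C2-N9 and N7-C8 break. And the old triple bond? C3 and C6 are ring neighbours on the right.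

Electronic energies in the gas phase are used throughout; reaction energies are differences between the separate, relaxed molecules of the two sides; the two levels differ in how the energy is computed, not in the structures: the geometries are those of B3LYP-D3(BJ)/def2-SVP. At B3LYP-D3(BJ)/def2-SVP this step's reaction energy is -100.5 kcal/mol; at ωB97M-V/def2-TZVP it is -101.6 kcal/mol, a shift of -1.1 kcal/mol. In this class, with 156 steps counted, the shift has a median of -2.1 kcal/mol, eight of ten from -3.2 kcal/mol to -1.1 kcal/mol; this step is among those counted and lies at the upper end of that span. As to a further step of the class, take 2.1 kcal/mol off the value at B3LYP-D3(BJ)/def2-SVP, and the result estimates that step's reaction energy at ωB97M-V/def2-TZVP, allowing 1.1 kcal/mol, that span's farthest reach from its median; it is the shift's spread that the margin measures: how near either level comes to the true value is another matter. On this step: -100.5 kcal/mol less 2.1 kcal/mol gives -102.6 kcal/mol; the value computed at ωB97M-V/def2-TZVP is -101.6 kcal/mol, a gap of 1.0 kcal/mol, inside the margin.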